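The first reactant, `C1=CC(c2ccco2)=CCC1`, is a six-membered carbon ring with a furan ring as its substituent. With labels, `c1coc([C:4]2=[CH:12][CH2:8][CH2:5][CH:1]=[CH:3]2)c1`, that substituent is bonded to C4, which is doubly bonded to C12, while C3 is doubly bonded to C1. C8 and C5 are the two saturated ring carbons and are bonded to each other; H8 is on C8 and H5 on C5. The second reactant, `N#C/[CH:10]=[CH:2]\C#N`, has a cyano group on each of the alkene carbons C10 and C2. The whole reaction is `c1coc([C:4]2=[CH:12][CH2:8][CH2:5][CH:1]=[CH:3]2)c1.N#C/[CH:10]=[CH:2]\C#N>>c1coc(-[c:4]2[cH:3][cH:1][cH:5][cH:8][cH:12]2)c1.N#C[CH2:10][CH2:2]C#N`. As drawn, from left to right, this step is a transfer of two hydrogens from a dihydroarene to an alkene, drawn as one step.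

These are the bonds involved: H8-C8 and C5-H5 break, H8-C10 and H5-C2 form, and C10-C2 drops to a single bond. The carbon ring ends as a benzene ring that still bears the furan ring, and the second reactant ends as a saturated chain with a cyano group at each end. How high is the saddle point between these two ends? And how far does that height depend on the kind of energy and the method used?

Barriers are counted from the separated molecules; unless something else is named they are given in electronic energy, in the gas phase, at ωB97M-V/def2-TZVP//B3LYP-D3(BJ)/def2-SVP. For this saddle point, the calculation arrives at a barrier of 30.1 kcal/mol in electronic energy above the separated molecules at ωB97M-V/def2-TZVP//B3LYP-D3(BJ)/def2-SVP in the gas phase. That figure is bare electronic energy.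

Zero-point energy is the vibrational energy that a molecule keeps even in its ground state. With this term included, the saddle point has a barrier of 26.9 kcal/mol in electronic energy with zero-point energy above the separated molecules at ωB97M-V/def2-TZVP//B3LYP-D3(BJ)/def2-SVP in the gas phase, and going from electronic energy to electronic energy with zero-point energy at B3LYP-D3(BJ)/def2-SVP in the gas phase lowers the barrier, counted from the separated molecules, by 3.2 kcal/mol. Next comes enthalpy, with a barrier of 26.7 kcal/mol in enthalpy above the separated molecules at ωB97M-V/def2-TZVP//B3LYP-D3(BJ)/def2-SVP in the gas phase, and going from electronic energy to enthalpy at B3LYP-D3(BJ)/def2-SVP in the gas phase lowers the barrier, counted from the separated molecules, by 3.4 kcal/mol. Free energy follows, with a barrier of 39.0 kcal/mol in free energy (harmonic, 1 atm) above the separated molecules at ωB97M-V/def2-TZVP//B3LYP-D3(BJ)/def2-SVP in the gas phase, and going from electronic energy to free energy (harmonic, 1 atm) at B3LYP-D3(BJ)/def2-SVP in the gas phase raises the barrier, counted from the separated molecules, by 8.9 kcal/mol. The treatment of the low modes brings a barrier of 40.3 kcal/mol in free energy (low modes after Grimme, 1 atm) above the separated molecules at ωB97M-V/def2-TZVP//B3LYP-D3(BJ)/def2-SVP in the gas phase, and going from electronic energy to free energy (low modes after Grimme, 1 atm) at B3LYP-D3(BJ)/def2-SVP in the gas phase raises the barrier, counted from the separated molecules, by 10.2 kcal/mol. A change of standard state brings a barrier of 37.1 kcal/mol in free energy (harmonic, 1 M) above the separated molecules at ωB97M-V/def2-TZVP//B3LYP-D3(BJ)/def2-SVP in the gas phase, and going from electronic energy to free energy (harmonic, 1 M) at B3LYP-D3(BJ)/def2-SVP in the gas phase raises the barrier, counted from the separated molecules, by 7.0 kcal/mol. The same change, applied to the Grimme treatment, brings a barrier of 38.4 kcal/mol in free energy (low modes after Grimme, 1 M) above the separated molecules at ωB97M-V/def2-TZVP//B3LYP-D3(BJ)/def2-SVP in the gas phase, and going from electronic energy to free energy (low modes after Grimme, 1 M) at B3LYP-D3(BJ)/def2-SVP in the gas phase raises the barrier, counted from the separated molecules, by 8.3 kcal/mol.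

The geometries now stay fixed while the method changes: the barrier in electronic energy above the separated molecules in the gas phase, always with the saddle point and the minima on both sides as optimised at B3LYP-D3(BJ)/def2-SVP, comes to 17.7 kcal/mol at B3LYP-D3(BJ)/def2-SVP, 29.0 kcal/mol at B3LYP/6-31G(d), 26.8 kcal/mol at M06-2X/6-311+G(d,p), 15.5 kcal/mol at PBE0-D3(BJ)/def2-SVP and 30.1 kcal/mol at ωB97M-V/def2-TZVP. Each shift below is read against the level of those geometries. In electronic energy in the gas phase, the change from B3LYP-D3(BJ)/def2-SVP to B3LYP/6-31G(d)//B3LYP-D3(BJ)/def2-SVP raises the barrier, counted from the separated molecules, by 11.3 kcal/mol. Likewise, in electronic energy in the gas phase, the change from B3LYP-D3(BJ)/def2-SVP to M06-2X/6-311+G(d,p)//B3LYP-D3(BJ)/def2-SVP raises the barrier, counted from the separated molecules, by 9.1 kcal/mol. Finally in this series, in electronic energy in the gas phase, the change from B3LYP-D3(BJ)/def2-SVP to PBE0-D3(BJ)/def2-SVP//B3LYP-D3(BJ)/def2-SVP lowers the barrier, counted from the separated molecules, by 2.2 kcal/mol.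

The step has a reaction energy of -39.0 kcal/mol in electronic energy between the minima at the two ends of the path at B3LYP-D3(BJ)/def2-SVP in the gas phase. It also has a reaction energy of -40.2 kcal/mol in electronic energy between the minima at the two ends of the path at ωB97M-V/def2-TZVP//B3LYP-D3(BJ)/def2-SVP in the gas phase.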